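Student: Looking at `C/[N:6]=[N+:5](\C)[N-:2]C(=O)C(F)(F)F.C[C:1](CC#N)=[CH2:3]>>C[N:6]1[N:5](C)[N:2](C(=O)C(F)(F)F)[CH2:3][C@:1]1(C)CC#N`, which bonds have to be made, which have to be broken, and how high is the barrier of this step?

Tutor: The bonds to be made are N6-C1 and N2-C3. As drawn, from left to right, this step is a 1,3-dipolar cycloaddition of an azimine to an alkene. Start with the azimine, the molecule on the left. Its three nitrogens form the chain N6, N5, N2. N6 is joined to N5 by a double bond and carries a methyl group. N5, the middle atom, carries a second methyl group and the formal positive charge. N2 carries the formal negative charge and a trifluoroacetyl group, bound through its carbonyl carbon. The alkene is the molecule on the right, with its double bond between C1 and C3. C1 carries a methyl group and a cyanomethyl group, and C3 is a methylene end with two hydrogens. The two new bonds close a five-membered ring of N6, N5, N2, C3 and C1. The N6-N5 double bond drops to a single bond, and the C1-C3 double bond drops to a single bond. Nothing is drawn as broken outright: each double bond leaves a single bond between its two atoms. Neither N5 nor N2 carries a formal charge in the product. C1 there holds N6, C3, the methyl group and the cyanomethyl group, and the product is drawn with one configuration at that centre. The transition state of this step is the exo one, with the methyl group on C1 as the reference group. The zero of every barrier is the separated molecules; nothing was optimised in a solvent model: the gas-phase geometries are kept, and the energy in such a model is computed on them as they are; barriers are told in electronic energy, at B3LYP-D3(BJ)/def2-SVP. This step's barrier is 2.4 kcal/mol in the gas phase and 10.0 kcal/mol in a conductor-like polarizable continuum model of acetonitrile: the change of medium shifts the barrier by +7.6 kcal/mol. Taking the 203 counted steps of the class together, a median shift of +4.1 kcal/mol is found, and a span of +1.7 kcal/mol to +6.3 kcal/mol for eight of ten; this step belongs to those counted and lies above that span. When a further step of the class is taken up, add 4.1 kcal/mol to its barrier in the gas phase to estimate the one in the conductor-like model of acetonitrile; the margin on that is 2.4 kcal/mol (so far does the span reach from its median); the margin speaks of the shift alone and leaves open whether the continuum model is right; at 2.4 kcal/mol the margin is over half of the median's 4.1 kcal/mol: the rule says which way the barrier shifts rather than how far. For the step at hand, 2.4 kcal/mol plus 4.1 kcal/mol gives 6.5 kcal/mol; the calculation in the conductor-like model of acetonitrile gives 10.0 kcal/mol; the two lie 3.5 kcal/mol apart, outside the margin; with nothing added the gap would be 7.6 kcal/mol. This step's gas-phase barrier is better taken from ωB97M-V/def2-TZVP, which on the same geometries gives 11.0 kcal/mol.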